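`C[N-:2][N+:5]#[C:9]C(F)(F)F.C[C:7]#[C:1]CO`

A methyl group sits on N2 and a trifluoromethyl group on C9 of one reactant, while a methyl group sits on C7 and a hydroxymethyl group on C1 of the other, in the reaction drawn as `C[N-:2][N+:5]#[C:9]C(F)(F)F.C[C:7]#[C:1]CO>>C[n:2]1[n:5][c:9](C(F)(F)F)[c:7](C)[c:1]1CO`. As drawn, from left to right, this step is a 1,3-dipolar cycloaddition of a nitrile imine to an alkyne. The nitrile imine `C[N-:2][N+:5]#[C:9]C(F)(F)F` is an open chain of three reacting atoms, C9, N5 and N2, with a formal positive charge on N5 and a formal negative charge on N2; C9-N5 is drawn as a triple bond and N5-N2 as a single bond. The alkyne `C[C:7]#[C:1]CO` is an alcohol whose C7-C1 triple bond stands inside the carbon chain. Two bonds form: C9-C7 joins the carbon bearing the trifluoromethyl group to the carbon bearing the methyl group, and N2-C1 joins the methyl-bearing nitrogen to the carbon bearing the hydroxymethyl group. The product `C[n:2]1[n:5][c:9](C(F)(F)F)[c:7](C)[c:1]1CO` is a pyrazole, a five-membered ring of N2, N5, C9, C7 and C1 that holds C9-N5 and C7-C1 as ring bonds and carries no formal charge. All barriers rest on electronic energies from B3LYP-D3(BJ)/def2-SVP; each barrier stands above the separated molecules; a solvent model enters by single points alone, on the geometries optimised in the gas phase. In the gas phase this step's barrier is 3.8 kcal/mol; in a conductor-like polarizable continuum model of toluene it is 5.0 kcal/mol: the change of medium shifts the barrier by +1.2 kcal/mol. Among the steps counted for the class, 341 in all, the same change of medium shifts the barrier by +1.2 kcal/mol in the median, and by +0.8 kcal/mol to +1.7 kcal/mol in eight of ten; this step belongs to those counted and lies within that span. As for a further step of this class, to get the barrier in the conductor-like model of toluene, add 1.2 kcal/mol to the one in the gas phase; the margin that goes with the estimate is 0.5 kcal/mol, the span's greatest distance from the median; what the margin covers is the shift's spread among the counted steps, not a model's error. For the step at hand, 3.8 kcal/mol plus 1.2 kcal/mol gives 5.0 kcal/mol, the very value computed in the conductor-like model of toluene, to the tenth; with nothing added the gap would be 1.2 kcal/mol.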